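Start with what is drawn. In `C[C:2](=O)/[C:5](O)=[C:4](/C)[NH2:3]` the alkene carbon C5 carries a hydroxyl group and the acetyl carbon C2, which has its own methyl group and carbonyl oxygen. The other alkene carbon, C4, carries a methyl group and the amino nitrogen N3. The acyl carbon and the amine nitrogen therefore sit on neighbouring carbons of one double bond.

The products are `C[C:2](=O)[NH2:3]` and `C[C:4]#[C:5]O`. Reading from one side to the other, the nitrogen ends up on the acyl carbon: C2-N3 forms. The acetyl group leaves its alkene carbon: C5-C2 breaks. The nitrogen leaves the other alkene carbon: C4-N3 breaks. What remains of the alkene keeps its hydroxyl group and its methyl group, and the link between its two carbons is drawn as a triple bond in the product. At the saddle point the reacting atoms C2, N3, C4 and C5 form a ring of four atoms.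

For somebody who plans a route, the open questions are plain ones. How high is the barrier for this fragmentation? What does each level give for it when the structures are kept as they were found? What does the step cost from one end of the path to the other?

A word on conventions comes before any energy: the level is B3LYP-D3(BJ)/def2-SVP in the gas phase and the energies are given in electronic energy, unless something else is named; a barrier is counted from the minimum at the reactant end of the path.

On the height of the climb, keeping the structures of the saddle point and of the minima on both sides as B3LYP-D3(BJ)/def2-SVP gave them, the barrier in electronic energy above the minimum at the reactant end of the path in the gas phase is 83.4 kcal/mol at B3LYP-D3(BJ)/def2-SVP, 83.6 kcal/mol at B3LYP/def2-SVP, 85.5 kcal/mol at M06-2X/def2-TZVP and 83.1 kcal/mol at ωB97M-V/def2-TZVP.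

Next, the balance between the two ends of the path. At the geometry's own level the result is a reaction energy in electronic energy between the minima at the two ends of the path at B3LYP-D3(BJ)/def2-SVP in the gas phase that comes to 25.5 kcal/mol. The calculation then finds a reaction energy in electronic energy between the minima at the two ends of the path at B3LYP/def2-SVP//B3LYP-D3(BJ)/def2-SVP in the gas phase that comes to 22.7 kcal/mol. A further single point yields a reaction energy in electronic energy between the minima at the two ends of the path at M06-2X/def2-TZVP//B3LYP-D3(BJ)/def2-SVP in the gas phase that comes to 22.8 kcal/mol. The remaining level returns a reaction energy in electronic energy between the minima at the two ends of the path at ωB97M-V/def2-TZVP//B3LYP-D3(BJ)/def2-SVP in the gas phase that comes to 24.7 kcal/mol.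

Now the shifts of the barrier, taken in the same order of levels. To begin, going from B3LYP-D3(BJ)/def2-SVP to B3LYP/def2-SVP//B3LYP-D3(BJ)/def2-SVP, in electronic energy in the gas phase, moves the barrier, counted from the minimum at the reactant end of the path, by 0.2 kcal/mol, which counts as about the same. Next, going from B3LYP-D3(BJ)/def2-SVP to M06-2X/def2-TZVP//B3LYP-D3(BJ)/def2-SVP, in electronic energy in the gas phase, raises the barrier, counted from the minimum at the reactant end of the path, by 2.1 kcal/mol. Finally, going from B3LYP-D3(BJ)/def2-SVP to ωB97M-V/def2-TZVP//B3LYP-D3(BJ)/def2-SVP, in electronic energy in the gas phase, moves the barrier, counted from the minimum at the reactant end of the path, by 0.2 kcal/mol, which counts as about the same.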